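`N[N:1](O)[CH2:3][O:7][CH3:4]`

The reactant `C[O:7][CH2:3][N:1](N)[OH:6]` carries three substituents on N1: an amino group, the hydroxyl oxygen O6 and the methylene carbon C3. C3 in turn bears the ether oxygen O7, and O7 bears a methyl group, whose carbon is labelled C4 in the second channel. Two rearrangements of this skeleton are on record, and in each the reacting atoms form a ring of four atoms at the saddle point.

Channel 1, `C[O:7][CH2:3][N:1](N)[OH:6]>>C[O:7][N:1](N)[CH2:3][OH:6]`, exchanges the two oxygen substituents. N1-O7 forms and C3-O6 forms, while N1-O6 breaks and C3-O7 breaks; the product is one molecule, `CON(N)CO`. Channel 2, `N[N:1](O)[CH2:3][O:7][CH3:4]>>[O:7]=[CH2:3].N[N:1](O)[CH3:4]`, shifts the methyl group. C4-N1 forms, C4-O7 breaks and C3-N1 breaks, and the product side consists of `C=O` and `CN(N)O`.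

From the structures alone, both barriers would be expected to be high. The forecaster reasoned that the exchange of two oxygens in a four-membered ring would leave each oxygen partly bonded to two centres at once, and it reasoned that their lone pairs would be pushed close to each other. The forecaster thought that the methyl shift should also be costly, but it reasoned that the lone pair on nitrogen would assist the attack on the methyl carbon and that the developing carbonyl group would stabilise the departing fragment. The forecaster expected that the second channel would have the lower barrier.

The geometry comes before the energies. The saddle point of the oxygen exchange shows 2.19 Å for N1-O7 and 1.87 Å for C3-O6 and 2.16 Å for N1-O6 and 1.83 Å for C3-O7 at the transition state of channel 1. For what follows, bond orders are Wiberg bond orders in the IAO basis, at B3LYP-D3(BJ)/def2-SVP on the data set's geometries. On the two bonds at nitrogen: N1-O6 stands at 80% of its change in bond order at the transition state of channel 1, and N1-O7 stands at 18% of its change in bond order. On the two bonds at carbon: C3-O7 stands at 57% of its change in bond order, and C3-O6 stands at 43% of its change in bond order. As to its position, the transition state of channel 1 is central.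

The saddle point of the methyl shift shows 2.14 Å for C4-N1 and 2.16 Å for C4-O7 and 1.51 Å for C3-N1 at the transition state of channel 2. On the methyl carbon's two bonds: C4-N1 stands at 40% of its change in bond order, and C4-O7 stands at 57% of its change in bond order. For the bond that releases the carbonyl fragment, C3-N1 stands at 12% of its change in bond order. By the calculation, the transition state of channel 2 is early.

On the energies, what follows is electronic energy at B3LYP-D3/TZVP in the gas phase wherever nothing else is named, with each barrier counted from the reactant as the data set optimised it on its own. The energies are the RGD1 data set's own, at B3LYP-D3/TZVP; the set assigned each saddle point to its reaction with a trained classifier and reports no path followed from any of them at a DFT level; bond orders and charges are ours, at B3LYP-D3(BJ)/def2-SVP on the data set's geometries. On the barriers of the two channels: the blind forecast that channel 2 would have the lower barrier does not hold: the barrier in electronic energy at B3LYP-D3/TZVP in the gas phase (above the reactant as the data set optimised it on its own) on channel 1, 56.2 kcal/mol, is lower than that on channel 2, 69.8 kcal/mol. The calculation finds that the barrier in electronic energy at B3LYP-D3/TZVP in the gas phase (above the reactant as the data set optimised it on its own) of channel 2 lies 13.6 kcal/mol above that of channel 1. On the size of the gap: the blind forecast of 12.0 kcal/mol for the gap by which channel 2 would lie below the other, both barriers taken in electronic energy at B3LYP-D3/TZVP in the gas phase (above the reactant as the data set optimised it on its own), came out 25.6 kcal/mol too large. For the two product sides the calculation finds that the reaction energy in electronic energy at B3LYP-D3/TZVP in the gas phase (between the molecules of the two sides, each as the data set optimised it on its own) on channel 1, -1.0 kcal/mol, is lower than that on channel 2, 10.4 kcal/mol. Within these limits, channel 1 is favoured over channel 2, of the channels that the data set holds from this reactant.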